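The forecaster thought at once of a carboxyl group shifting from carbon to oxygen. It reasoned that this shift would be coupled to the closing of a small ring.

What do the drawn structures show? The reactant is `C[C:5](C[C@@H:2](O)[C:9](=O)O)=[O:3]`. C2 carries a hydroxyl group and the carboxyl carbon C9, and one methylene group separates C2 from the ketone carbon C5, which is doubly bonded to O3. The product is `C[C@@:5]1([O:3][C:9](=O)O)C[C@H:2]1O`. Between the two drawings C2-C5 forms, and with the methylene carbon this makes a ring of three carbons. C9-O3 forms, C2-C9 breaks, and C5-O3 drops to a single bond. The four reacting atoms C2, C5, O3 and C9 make up a ring of four at the saddle point.

How high did the forecaster expect the barrier to be? The forecaster argued that C9 would have to sit between C2 and O3 in a tight arrangement of four centres. It reasoned that the hydroxyl group on C2 would offer no help, since C2 would be neither a stabilised anion nor a stabilised cation, but that premise is mistaken for a cation, which a lone pair of the hydroxyl oxygen would stabilise. The forecaster concluded that the barrier should lie in the range it associated with carbon-to-oxygen acyl shifts joined to a ring closure.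

What look did it expect of the transition state? The forecaster judged that the product, with its small ring and its carbonate-like group, should lie above the reactant in energy. The forecaster inferred that the transition state would therefore be late. It pictured C2-C9 stretched a good deal and expected C9-O3 to be on the point of closing.

What does the geometry of the saddle point look like? The calculation gives C2-C5 at 1.88 Å and C9-O3 at 1.52 Å and C2-C9 at 1.89 Å at the transition state.

How far has each bond changed there? A word on the measures: the bond orders are of Wiberg's kind, in the IAO basis and the charges are IAO charges, at B3LYP-D3(BJ)/def2-SVP on the data set's geometries. The calculation gives a C2-C5 bond order of 0.37 at the transition state, a C9-O3 bond order of 0.70 and a C2-C9 bond order of 0.49. For the former carbonyl bond it gives a C5-O3 bond order of 1.06. As shares of the whole change: C2-C5 has made 40% of its change in bond order, C9-O3 has made 64% of its change in bond order, and C2-C9 has made 48% of its change in bond order. On the average of the three: the three forming and breaking bonds have made 50% of their change in bond order on average. The calculation also gives a synchronicity of 0.87 at the transition state.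

Where does the charge sit on the four atoms? The calculation finds 0.00 e on C2 at the transition state, 0.59 e on C9 and -0.42 e on O3, and beside these 0.41 e on C5.

What are the energies? On the convention: what follows is electronic energy at B3LYP-D3/TZVP in the gas phase wherever nothing else is named, with each barrier counted from the reactant as the data set optimised it on its own. The saddle point and the energies, at B3LYP-D3/TZVP, come from the RGD1 data set, which assigned the saddle point to this reaction with a trained classifier and reports no path followed from it at a DFT level; ours, on the data set's geometries, are the bond orders and charges, at B3LYP-D3(BJ)/def2-SVP. For the forward direction the calculation gives a barrier in electronic energy at B3LYP-D3/TZVP in the gas phase (above the reactant as the data set optimised it on its own) that comes to 87.3 kcal/mol. Between the two sides it gives a reaction energy of 24.4 kcal/mol in electronic energy at B3LYP-D3/TZVP in the gas phase (between the molecules of the two sides, each as the data set optimised it on its own). For the way back it gives a reverse barrier in electronic energy at B3LYP-D3/TZVP in the gas phase (above the product as the data set optimised it on its own) that comes to 62.9 kcal/mol.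

What became of the forecast, item by item? On the barrier: the blind forecast of 62.0 kcal/mol for the barrier in electronic energy at B3LYP-D3/TZVP in the gas phase (above the reactant as the data set optimised it on its own) lies 25.3 kcal/mol under the calculated value. On the character of the saddle point: the blind forecast that the transition state would be late does not hold: the saddle point is central. On the forming carbon-oxygen bond: the blind forecast of 1.95 Å for C9-O3 at the transition state is 0.43 Å longer than the calculated value. On the breaking carbon-carbon bond: the forecast of 2.10 Å for C2-C9 is 0.21 Å longer than the calculated value.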